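What does this radical step do to the molecule, and how high is its barrier?

Let us begin with the drawing: `[CH:5](COc1c(ccc[c:6]1)C1C[C@@H](c2cc(ccc2)F)N(N=1)C(C)=O)=[CH2:1]>>c1c(cc([C@H]2N(C(C)=O)N=C(c3c4OC[C@H:5]([c:6]4ccc3)[CH2:1])C2)cc1)F`. C6 is the benzene ring carbon with the open valence. Next to C6 stands the ring carbon that carries the oxygen. That oxygen is joined to a methylene group, and the methylene group is joined to C5. C5 bears one hydrogen and a double bond to the terminal carbon C1. On its other side, the oxygen-bearing carbon has a neighbour that carries a five-membered ring with two nitrogens. That ring bears an acetyl group and a fluorophenyl group, and these groups are bonded to none of the labelled atoms.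

As drawn, the step is a five-membered ring closure by an aryl radical onto an allyl group.

Now compare the two sides. A new bond joins C5 to C6, and the new ring takes in the oxygen and the methylene group. C1-C5 becomes single, and the product has its open valence on C1, a methylene end. So what do these two bonds measure in the three pictures? The double bond of the reactant comes out as C1-C5 at 1.32 Å at the start of the path. The new bond shows C5-C6 at 2.32 Å at the saddle point, and the old double bond C1-C5 at 1.34 Å at the saddle. The two bonds come out as C5-C6 at 1.52 Å at the product end of the path and C1-C5 at 1.48 Å at the product end of the path.

How high is the climb, and where does the step finish? For the energies, the scale is gas-phase free energy (low modes after Grimme, 298 K, 1 atm), from the starting minimum. A neural network potential named OrbMol v2 gave both geometries and energies. The calculation finds a barrier of 2.7 kcal/mol. The step comes to a reaction energy of -34.3 kcal/mol, from the first minimum to the last. The barrier comes from one initial conformer. The potential was trained to match ωB97M-V in def2-TZVPD.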